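I begin with what the forecaster had in hand. It saw the drawn structures and the bonds that change. It saw no number of the calculation. So I put the reaction down first: `c1c2cccc(c2n[c:3](c1/C=C/C(c1sc(Br)cc1)=O)[Cl:5])C.[O-:6][c:1]1ccccc1>>c1[c:1](cccc1)[O:6][c:3]1nc2c(C)cccc2cc1/C=C/C(=O)c1sc(Br)cc1.[Cl-:5]`. In kind, the step is an attack of an anionic nucleophile at a halogen-bearing aromatic carbon.

I read the drawing. O6 carries the negative charge of the phenoxide. C3 bears Cl5 and sits beside the ring nitrogen. The vinyl ketone stands on the neighbouring ring carbon. C3-O6 forms and C3-Cl5 breaks.

Now the forecaster's reasoning, step by step. It thought the ring nitrogen could take up negative charge at a tetrahedral C3. It thought the vinyl ketone could spread charge into its carbonyl group. The forecaster judged phenoxide a weak nucleophile that would need to localise charge on oxygen for the attack. It judged chloride a good leaving group, and that any adduct should be shallow or absent. The forecaster expected a long but well-formed carbon-oxygen bond at the transition state. It expected C3-Cl5 to be moderately stretched, with the ring absorbing much of the charge.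

Then the height. The forecaster pictured the partners in the gas phase held together by ion-dipole attraction. It reasoned that part of this attraction must be given up at the transition state. It thought strong activation should offset that cost, and that the weak phenoxide should keep some barrier in place.

That is the whole forecast. Now I turn to the calculation. Energies and structures were computed with a neural network potential named OrbMol v2. Barriers start from the complex of the two partners, in gas-phase electronic energy. GFN2-xTB yielded both the charges and the Wiberg bond orders.

I take the height first. The two partners face a 13.7 kcal/mol barrier. The blind guess of 15.0 kcal/mol for the barrier came out 1.3 kcal/mol too high. Next comes a reaction energy of -25.4 kcal/mol between the two end minima, the products staying together as one complex. A single arrangement and conformer of the partners was followed, and a lower one is not ruled out.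

Now the bond that forms. The optimised saddle point shows a C3-O6 length of 1.85 Å in the transition state. The forecast of 1.85 Å for C3-O6 proved right to the printed digit. I write down a C3-O6 bond order of 0.44. I set a C1-O6 bond order of 1.19 beside it. For the product side I note C3-O6 of length 1.35 Å at the path's product end.

Last, the bond that breaks. I note a C3-Cl5 bond order of 0.88 at the saddle. The reactant side gives a C3-Cl5 distance of 1.74 Å at the reactant end of the path. The saddle point gives C3-Cl5 of length 1.81 Å at the saddle. The forecast of 2.02 Å for C3-Cl5 came out 0.21 Å too long. The potential was fitted to ωB97M-V in def2-TZVPD. The energy of the saddle point was lowered by three tenths of a kcal/mol, a shift fitted to DFT on steps of this kind.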